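Which bonds have to be made and broken in `CC(C)C[C:9]([C:7](C)=[O:1])=[C:6]=[O:10].C[C:5]#[CH:8]>>CC(C)C[c:9]1[c:7](C)[o:1][cH:8][c:5](C)[c:6]1=[O:10]`? O1-C8 and C6-C5 form. Nothing is cut outright: every other change is a change of bond order between atoms that stay joined.

What are the two partners? `C[C:7](=[O:1])[C:9](=[C:6]=[O:10])CC(C)C` is a ketene: C6 stands between O10 and C9, with a double bond to each. C9 carries an isobutyl group and an acetyl group, whose carbonyl is C7 and O1, and C7 carries a methyl group. So O1, C7, C9 and C6 make a chain of four atoms with O1 and C6 at its ends. `[CH:8]#[C:5]C` is propyne: C5 bears the methyl group, C8 bears the hydrogen, and a triple bond joins the two.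

Where does the alkyne go? Its two carbons bridge the ends of that chain: C8 joins O1 and C5 joins C6. Chain and bridge close a ring of six atoms, O1, C7, C9, C6, C5 and C8, in `C[c:7]1[o:1][cH:8][c:5](C)[c:6](=[O:10])[c:9]1CC(C)C`. The hydrogen stays on C8, next to O1, and the methyl group of propyne stays on C5, next to C6.

What happens to the bonds already there? C7-C9, drawn single in the ketene, rises to a double bond. O1-C7 drops to a single bond, and C9-C6 drops to a single bond. C8-C5 is a triple bond in propyne and a double bond in the ring. C6-O10 is drawn as a double bond on both sides, and C6 ends as the ketone carbon of the ring.

All of this belongs to one step, from the two partners to the ring, with one saddle point between them. How high is that saddle point?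

No structure was relaxed in a solvent: each number there rests on single points at the gas-phase geometries and is set against the gas phase; energies are electronic, at B3LYP-D3(BJ)/def2-SVP, the barrier counted from the complex of the two partners; 0.5 kcal/mol or less counts as about the same. The calculation gives this step a barrier of 22.2 kcal/mol in the gas phase.

The conductor-like model raises the barrier by 2.5 kcal/mol in acetonitrile and raises it by 1.3 kcal/mol in toluene. SMD raises the barrier by 3.0 kcal/mol in acetonitrile and raises it by 1.7 kcal/mol in toluene. Which of the two continuum models is used, the conductor-like one or SMD, moves the barrier by no more than 0.5 kcal/mol for either solvent.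

By charge is meant the IAO charge.

The labelled atoms are O1 and C7 of the acetyl group, C9, C6 and O10 of the ketene, and C5 and C8 of propyne; at them O1-C8 and C6-C5 form, C7-C9 rises to a double bond, O1-C7 drops to a single bond, C9-C6 drops to a single bond, and C8-C5 passes from a triple to a double bond. At the transition state the labelled atoms bear 0.20 e less charge, signs aside, than at the reactant end of the path. Of every 100 steps computed alike whose labelled atoms bear over 0.10 e less charge, signs aside, at the transition state, acetonitrile in the conductor-like model lowers the barrier in 31, leaves it about the same in 35 and raises it in 34: this step is one of the 34 with the higher barrier; in SMD acetonitrile raises this step's barrier.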